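The isopropoxy member: `CC(C)O/[CH:2]=[CH:3]\[CH2:6][O:7][C:8]#[N:5]>>CC(C)O[C@@H:2]([CH:3]=[CH2:6])[N:5]=[C:8]=[O:7]`. The propyl member: `CCC/[CH:2]=[CH:3]\[CH2:6][O:7][C:8]#[N:5]>>CCC[C@H:2]([CH:3]=[CH2:6])[N:5]=[C:8]=[O:7]`. Taken from left to right as drawn, the one reaction is a [3,3]-sigmatropic rearrangement of an allylic cyanate or thiocyanate to an isocyanate or isothiocyanate and so is the other.

One group is changed between the two structures: the isopropoxy member has an isopropoxy group on C2, and the propyl member has a propyl group there. On the left-hand side of each reaction stands an open-chain allylic cyanate: C2 is double-bonded to C3, C3 carries the methylene carbon C6, C6 is bonded to O7, and O7 to the cyano carbon C8, which is triple-bonded to N5. On the right-hand side stands an isocyanate with a terminal vinyl group. In both reactions the right-hand side has a new bond, N5-C2, and O7-C6 is gone. C3-C2 drops to a single bond, and C6-C3 rises to a double bond. C8-O7 rises to a double bond, and N5-C8 drops to a double bond. The changed group sits directly on C2, an atom whose bonds change, on both sides of each reaction. On the left-hand side C2 is a carbon of the alkene; on the right-hand side it carries the group, N5, C3 and a hydrogen. In the isopropoxy member the atom bonded to C2 is the group's oxygen, in the propyl member a methylene carbon of the chain.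

Only the level changes; the reaction energies stay electronic and in the gas phase; one definition serves both members: right-hand side less left-hand side, taken between the reactant and the product, each at its lowest located minimum; structures are not part of the comparison: reactants and products are those optimised at B3LYP-D3(BJ)/def2-SVP for both levels; two reaction energies within 1.0 kcal/mol of each other are too close to call; otherwise the more negative one is named as the lower. At M06-2X/def2-TZVP the isopropoxy member shows a reaction energy of -21.4 kcal/mol, the propyl member one of -25.8 kcal/mol: a difference of 4.4 kcal/mol, and the propyl member lies lower. At ωB97M-V/def2-TZVP the reaction energy of the isopropoxy member is -23.0 kcal/mol and that of the propyl member -26.9 kcal/mol: the propyl member is lower in reaction energy by 3.9 kcal/mol. The propyl member's reaction energy less the isopropoxy member's equals the energy of an exchange on paper, in which the propyl member's reaction runs forwards and the isopropoxy member's backwards. The step from M06-2X/def2-TZVP to ωB97M-V/def2-TZVP changes the reaction energy of the isopropoxy member by -1.6 kcal/mol and that of the propyl member by -1.1 kcal/mol; with its sign, the difference is -4.4 kcal/mol before and -3.9 kcal/mol after the change, 0.5 kcal/mol apart. From 148 reactions of this class 206 pairs were formed and counted: by size, reaction energies shift by 1.7 kcal/mol in the median and differences change by 0.4 kcal/mol; eight in ten differences change by no more than 0.7 kcal/mol; a lower member can be named at M06-2X/def2-TZVP in 148 pairs: at ωB97M-V/def2-TZVP the same member is lower in 142, the other in none, and the call is too close in 6; that count includes this pair. If a further pair from the class is to be judged, take the difference as it stands at M06-2X/def2-TZVP and use that value at ωB97M-V/def2-TZVP: eight pairs out of ten stay within 0.7 kcal/mol; the lower member stays the lower in 142 of 148 pairs that can be ranked; one reaction energy alone shifts by 1.7 kcal/mol in the median, at least double the 0.4 kcal/mol of a difference; the accuracy of either level is not what these counts test. The rule, applied to this pair, misses by 0.5 kcal/mol, within the 0.7 kcal/mol allowed; the ranking is the same both times: the propyl member lies lower at M06-2X/def2-TZVP and at ωB97M-V/def2-TZVP.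

How often such an estimate holds was counted on some computed cases of the class; for further cases it may hold less often.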